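In `CCC[c:5]1[c:11]([O:10][CH2:3][CH:2]=[CH2:6])[cH:1][cH:4][cH:8][cH:9]1>>CCC[C@@:5]1([CH2:6][CH:2]=[CH2:3])[C:11](=[O:10])[CH:1]=[CH:4][CH:8]=[CH:9]1` we have one bond to make and one to break: C5-C6 forms and O10-C3 breaks. The step drawn here, read from left to right, is a Claisen-type [3,3]-sigmatropic rearrangement of an allyl vinyl or allyl aryl ether, sulfide or amine. Let us read the rest off the board. O10 is bonded to the ring carbon C11 and to C3, and the allyl chain runs from C3 through C2 to C6, with its double bond between C2 and C6. C5 is the ring neighbour of C11 and bears the propyl group. In the product, C5 carries that propyl group and the allyl chain as well. C11-O10 rises to a double bond, so C11 becomes a ketone carbon. C3-C2 rises to a double bond, and C2-C6 drops to a single bond. The carbon ring stays closed.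

What is open? How high does the saddle point between these two structures stand? What do we mean by that height, once several kinds of energy are on the board? How far does it move when the same structures go to other levels?

We fix our terms before any number: unless something else is named, an energy here is an electronic energy at ωB97M-V/def2-TZVP on geometries from B3LYP-D3(BJ)/def2-SVP in the gas phase and a barrier is counted from the reactant at its lowest located minimum. For this step the calculation gives a 40.2 kcal/mol barrier at ωB97M-V/def2-TZVP//B3LYP-D3(BJ)/def2-SVP in the gas phase, in electronic energy, above the reactant at its lowest located minimum.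

Now we go through the kinds of energy, one at a time, starting from that bare electronic value. The next entry on the board is a 38.6 kcal/mol barrier at ωB97M-V/def2-TZVP//B3LYP-D3(BJ)/def2-SVP in the gas phase, in electronic energy with zero-point energy, above the reactant at its lowest located minimum. Beneath it we write a 38.4 kcal/mol barrier at ωB97M-V/def2-TZVP//B3LYP-D3(BJ)/def2-SVP in the gas phase, in enthalpy, above the reactant at its lowest located minimum. The calculation then arrives at a 39.6 kcal/mol barrier at ωB97M-V/def2-TZVP//B3LYP-D3(BJ)/def2-SVP in the gas phase, in free energy (harmonic, 1 atm), above the reactant at its lowest located minimum. Beside that entry stands a 39.2 kcal/mol barrier at ωB97M-V/def2-TZVP//B3LYP-D3(BJ)/def2-SVP in the gas phase, in free energy (low modes after Grimme, 1 atm), above the reactant at its lowest located minimum.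

The standard state names the reference concentration of a dissolved species, or the reference pressure of a gas, at which a free energy is quoted. Changing that reference gives a 39.6 kcal/mol barrier at ωB97M-V/def2-TZVP//B3LYP-D3(BJ)/def2-SVP in the gas phase, in free energy (harmonic, 1 M), above the reactant at its lowest located minimum. Its partner on the board is a 39.2 kcal/mol barrier at ωB97M-V/def2-TZVP//B3LYP-D3(BJ)/def2-SVP in the gas phase, in free energy (low modes after Grimme, 1 M), above the reactant at its lowest located minimum.

The same walk can be read as shifts on the level that made the geometries. There, going from electronic energy to electronic energy with zero-point energy at B3LYP-D3(BJ)/def2-SVP in the gas phase lowers the barrier, counted from the reactant at its lowest located minimum, by 1.6 kcal/mol. Next, going from electronic energy to enthalpy at B3LYP-D3(BJ)/def2-SVP in the gas phase lowers the barrier, counted from the reactant at its lowest located minimum, by 1.8 kcal/mol. Finally, going from electronic energy to free energy (harmonic, 1 atm) at B3LYP-D3(BJ)/def2-SVP in the gas phase moves the barrier, counted from the reactant at its lowest located minimum, by 0.6 kcal/mol: the two values count as about the same.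

Now we hold the structures still and change the level. One set of structures, the saddle point and the minima on both sides as optimised at B3LYP-D3(BJ)/def2-SVP, gives a barrier in electronic energy above the reactant at its lowest located minimum in the gas phase of 34.5 kcal/mol at B3LYP-D3(BJ)/def2-SVP, 32.6 kcal/mol at B3LYP-D3(BJ)/6-31G(d), 32.2 kcal/mol at B3LYP-D3(BJ)/def2-TZVP, 38.7 kcal/mol at ωB97X-D/6-311+G(d,p) and 40.2 kcal/mol at ωB97M-V/def2-TZVP. We can also read each entry against the geometry's own level. Taking the entries in turn, from B3LYP-D3(BJ)/def2-SVP to B3LYP-D3(BJ)/6-31G(d)//B3LYP-D3(BJ)/def2-SVP the barrier, counted from the reactant at its lowest located minimum, falls by 1.9 kcal/mol; both barriers are in electronic energy in the gas phase. Next, from B3LYP-D3(BJ)/def2-SVP to B3LYP-D3(BJ)/def2-TZVP//B3LYP-D3(BJ)/def2-SVP the barrier, counted from the reactant at its lowest located minimum, falls by 2.3 kcal/mol; both barriers are in electronic energy in the gas phase. Then, from B3LYP-D3(BJ)/def2-SVP to ωB97X-D/6-311+G(d,p)//B3LYP-D3(BJ)/def2-SVP the barrier, counted from the reactant at its lowest located minimum, rises by 4.2 kcal/mol; both barriers are in electronic energy in the gas phase.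

Where does the step lead?

The step shows an 11.2 kcal/mol reaction energy at ωB97M-V/def2-TZVP//B3LYP-D3(BJ)/def2-SVP in the gas phase, in electronic energy, between the minima at the two ends of the path. The geometry's own level gives a 13.6 kcal/mol reaction energy at B3LYP-D3(BJ)/def2-SVP in the gas phase, in electronic energy, between the minima at the two ends of the path.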